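The question is how high the barrier of `C[CH:5]=[N+:6]=[N-:2].CS/[CH:9]=[CH:1]/C>>CS[C@@H:9]1[N:2]=[N:6][C@H:5](C)[C@H:1]1C` is and what its transition state looks like. The forecaster could see the structures, the bonds that change, the level and the medium, but it could see no number of the calculation.

As drawn, from left to right, this step is a 1,3-dipolar cycloaddition of a diazo compound to an alkene. Partner A is `C[CH:5]=[N+:6]=[N-:2]`, which bears N2, C5 and N6, and partner B is `C/[CH:1]=[CH:9]/SC`, which bears C1 and C9. In partner A the chain runs from C5 through N6 to N2, and C5 carries a methyl group. In partner B a double bond joins C1 and C9; C9 carries the methylthio group and C1 a methyl group. Two bonds form, C5-C1 and N2-C9, and they close a five-membered ring. C5-N6 drops to a single bond, and C1-C9 drops to a single bond. In the ring as drawn, the double bond stands between N2 and N6.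

The forecaster reasoned that both new bonds would form in one transition state but would not form equally. It expected the methylthio group on C9 to push electron density onto the remote carbon C1. That should make C1 the nucleophilic end of the alkene. The forecaster assumed that C5 would carry the large coefficient of the empty orbital of the dipole. It concluded that the interaction between C1 and C5 would dominate. C5-C1 should therefore be the advanced bond at the transition state, while N2-C9 should lag and stay long.

For the barrier, the forecaster thought a diazo compound should be a reactive dipole and a donor-substituted alkene should suit its carbon, which the forecaster mistook for electrophilic; in a diazo compound the carbon is the nucleophilic end. The forecaster assumed the methyl groups on C1 and C5 would work against the carbon-carbon bond that forms. It reasoned that sulfur would donate into the double bond less than oxygen. The forecaster expected the barrier from the prereaction complex to include the free-energy cost of holding the two partners in a rigid arrangement.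

The forecaster pictured forming bonds that would still be long and a ring that would not yet be formed. It expected substantial charge transfer and pyramidalization at C1 and C5 all the same. The forecaster concluded that the transition state would be central.

Take the carbon-carbon contact. The optimised saddle point has a C5-C1 distance of 2.19 Å at the transition state. The forecast of 2.20 Å for C5-C1 proved 0.01 Å too long, which counts as a hit.

At the nitrogen-carbon contact the computed structure shows an N2-C9 distance of 2.39 Å. The forecast of 2.50 Å for N2-C9 proved 0.11 Å too long, which counts as a hit. The finished ring has a C5-C1 distance of 1.54 Å at the product end of the path and an N2-C9 distance of 1.49 Å.

Now the look of the transition state. Bond orders are Wiberg bond orders in the IAO basis and charges are IAO charges, at B3LYP-D3(BJ)/def2-SVP. The bond order of C5-C1 at the transition state, 0.37, is larger than that of N2-C9, 0.27. Among the bonds already present in the partners, the calculation has a bond order of 1.27 for C5-N6 at the transition state, a bond order of 1.54 for C1-C9 and a bond order of 2.26 for N6-N2. Along the path the bonds change in one stage. The two forming bonds have made 32% of their change in bond order on average at the transition state, with a synchronicity of 0.85 at the transition state. The blind forecast that the transition state would be central does not hold: this is an early transition state.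

The energies remain. The level is ωB97M-V/def2-TZVP//B3LYP-D3(BJ)/def2-SVP in the gas phase, the energies are given in free energy (harmonic, 1 atm) and a barrier is counted from the complex of the two partners, unless something else is named. Over the whole step the calculation arrives at a -27.9 kcal/mol reaction energy between the minima at the two ends of the path, in free energy (harmonic, 1 atm) at ωB97M-V/def2-TZVP//B3LYP-D3(BJ)/def2-SVP in the gas phase.

Between the frontier orbitals of the two partners, the gap from the HOMO of partner B to the LUMO of partner A at B3LYP-D3(BJ)/def2-SVP, 4.4 eV, is smaller than the gap from the HOMO of partner A to the LUMO of partner B at B3LYP-D3(BJ)/def2-SVP, 5.9 eV. The price of deforming each partner is the next item. The electronic distortion energy of partner B at B3LYP-D3(BJ)/def2-SVP in the gas phase, 8.0 kcal/mol, is smaller than that of partner A, 18.7 kcal/mol. In the energy balance of the saddle point, the 18.7 kcal/mol of electronic energy to distort partner A, the 8.0 kcal/mol of electronic energy to distort partner B and the electronic interaction energy of -16.4 kcal/mol between them add up to the barrier of 10.3 kcal/mol in electronic energy above the separated molecules at B3LYP-D3(BJ)/def2-SVP in the gas phase.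

For the step itself the computed answer is a barrier that comes to 22.9 kcal/mol above the complex of the two partners, in free energy (harmonic, 1 atm) at ωB97M-V/def2-TZVP//B3LYP-D3(BJ)/def2-SVP in the gas phase. The blind forecast of 23.0 kcal/mol for the barrier in free energy (harmonic, 1 atm) above the complex of the two partners at ωB97M-V/def2-TZVP//B3LYP-D3(BJ)/def2-SVP in the gas phase proved 0.1 kcal/mol too high, which counts as a hit.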